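Look at the two molecules with me before any energy comes up. The diene is `F/[CH:3]=[CH:2]/[CH:1]=[CH2:9]`: four carbons in a row, C9, C1, C2 and C3, with a fluorine on C3 and a plain methylene end at C9. Its partner is `O=C1C=C(Br)C(=O)[CH:7]=[CH:6]1`, a six-membered ring with two carbonyl groups. C6 and C7 each carry one hydrogen, and each sits next to a carbonyl carbon. The bromine stands on the other double bond of that ring. What has to happen? C9-C7 forms and C3-C6 forms. C1-C2 rises to a double bond. C9-C1, C2-C3 and C7-C6 each drop to a single bond. The reacting atoms make a ring of six at the transition state, and the approach treated is the exo one, giving `O=C1C=C(Br)C(=O)[C@@H]2CC=C[C@@H](F)[C@H]12`.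

How high would you put the climb from the structures alone? The forecaster reasoned that the two carbonyl groups and the bromine should make the ring a strong partner for the diene. It thought the fluorine would neither help nor hinder much electronically. It expected the exo approach and the fluorine to push the barrier up somewhat. For the reaction energy, the forecaster argued that trading two pi bonds for two sigma bonds should leave the product well below the starting molecules, and it thought that the fluorine would trim that gain slightly.

Now a convention: the level is ωB97M-V/def2-TZVP//B3LYP-D3(BJ)/def2-SVP in the gas phase and the energies are given in electronic energy, unless something else is named; a barrier is counted from the separated molecules. For this saddle point you get a barrier of 16.6 kcal/mol in electronic energy above the separated molecules at ωB97M-V/def2-TZVP//B3LYP-D3(BJ)/def2-SVP in the gas phase. On the height of the climb, the blind forecast of 15.0 kcal/mol for the barrier in electronic energy above the separated molecules at ωB97M-V/def2-TZVP//B3LYP-D3(BJ)/def2-SVP in the gas phase lies 1.6 kcal/mol under the calculated value and counts as a hit. The other side of the step has a -45.6 kcal/mol reaction energy in electronic energy between the separate, relaxed molecules of the two sides at ωB97M-V/def2-TZVP//B3LYP-D3(BJ)/def2-SVP in the gas phase. The blind forecast of -30.0 kcal/mol for the reaction energy in electronic energy between the separate, relaxed molecules of the two sides at ωB97M-V/def2-TZVP//B3LYP-D3(BJ)/def2-SVP in the gas phase lies 15.6 kcal/mol over the calculated value.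

Which other numbers belong to the same saddle point? Start with the kind of energy. With zero-point energy you read a barrier of 18.2 kcal/mol in electronic energy with zero-point energy above the separated molecules at ωB97M-V/def2-TZVP//B3LYP-D3(BJ)/def2-SVP in the gas phase. Next comes a barrier of 17.5 kcal/mol in enthalpy above the separated molecules at ωB97M-V/def2-TZVP//B3LYP-D3(BJ)/def2-SVP in the gas phase. The free energy of activation is the difference in free energy between the saddle point and the starting molecules, thermal and entropic terms included. Here it is a barrier of 31.6 kcal/mol in free energy (harmonic, 1 atm) above the separated molecules at ωB97M-V/def2-TZVP//B3LYP-D3(BJ)/def2-SVP in the gas phase. Treat the low modes differently and you have a barrier of 32.4 kcal/mol in free energy (low modes after Grimme, 1 atm) above the separated molecules at ωB97M-V/def2-TZVP//B3LYP-D3(BJ)/def2-SVP in the gas phase. Change the standard state as well and the result is a barrier of 30.5 kcal/mol in free energy (low modes after Grimme, 1 M) above the separated molecules at ωB97M-V/def2-TZVP//B3LYP-D3(BJ)/def2-SVP in the gas phase.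

What about the level? Keeping the structures of the saddle point and of the minima on both sides as B3LYP-D3(BJ)/def2-SVP gave them, the barrier in electronic energy above the separated molecules in the gas phase is 9.9 kcal/mol at B3LYP-D3(BJ)/def2-SVP, 9.0 kcal/mol at B3LYP-D3(BJ)/6-31G(d), 14.1 kcal/mol at ωB97X-D/def2-SVP and 16.6 kcal/mol at ωB97M-V/def2-TZVP. Against the geometry's own level, in electronic energy in the gas phase, the change from B3LYP-D3(BJ)/def2-SVP to ωB97X-D/def2-SVP//B3LYP-D3(BJ)/def2-SVP raises the barrier, counted from the separated molecules, by 4.3 kcal/mol. Likewise, in electronic energy in the gas phase, the change from B3LYP-D3(BJ)/def2-SVP to B3LYP-D3(BJ)/6-31G(d)//B3LYP-D3(BJ)/def2-SVP moves the barrier, counted from the separated molecules, by 0.9 kcal/mol, which counts as about the same.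

And the medium? For the toluene continuum, going from the gas phase to the SMD (solvation model based on density) continuum model of toluene at B3LYP-D3(BJ)/def2-SVP, in electronic energy, moves the barrier, counted from the separated molecules, by 0.1 kcal/mol, which counts as about the same. For acetonitrile, going from the gas phase to the SMD (solvation model based on density) continuum model of acetonitrile at B3LYP-D3(BJ)/def2-SVP, in electronic energy, lowers the barrier, counted from the separated molecules, by 1.7 kcal/mol.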